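The reactant `O=[S:4]1(=O)[CH2:3][C:7](Cl)=[C:5](C(F)F)[CH2:1]1` is a five-membered ring with one sulfur in it. Sulfur S4 carries two oxygens, each drawn with a double bond, and its two ring neighbours are the methylene carbons C1 and C3. C3 is joined to C7, and C7 bears the chlorine. C1 is joined to C5, and C5 bears the difluoromethyl group. C5 and C7 are linked to each other by the ring's double bond. So each substituent stands on a ring carbon directly bonded to one of the two carbons that hold sulfur.

The reaction as drawn is `O=[S:4]1(=O)[CH2:3][C:7](Cl)=[C:5](C(F)F)[CH2:1]1>>O=[S:4]=O.FC(F)[C:5]([C:7](Cl)=[CH2:3])=[CH2:1]`.

The step drawn here, read from left to right, is a cheletropic loss of sulfur dioxide from a 3-sulfolene to a diene.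

Which bonds are involved? Two bonds break, C3-S4 and C1-S4, and sulfur leaves with its two oxygens as `O=S=O`. C3-C7 rises to a double bond, C5-C1 rises to a double bond, and C7-C5 drops to a single bond. The other product is the diene `[CH2:3]=[C:7](Cl)[C:5](=[CH2:1])C(F)F`, with C1 and C3 as its two methylene ends and C5 and C7 as its inner carbons. The sulfur-oxygen bonds, the carbon-chlorine bond and the bonds of the difluoromethyl group stay as drawn.

What would one expect from these structures alone? The forecaster expected a single concerted transition state with no intermediate. The forecaster reasoned that chlorine could stabilize partial radical or cationic character at the adjacent carbon better than the difluoromethyl group could. So the forecaster expected C3-S4 to lengthen slightly ahead of C1-S4.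

How high should the climb be? The forecaster thought neither substituent strongly activating, so the barrier should lie close to that of the parent system and perhaps slightly raised.

Where should the transition state lie? The forecaster reasoned that the step was endothermic in electronic energy, so the transition state should stand beyond the midpoint. It should come late, with both carbon-sulfur distances stretched.

Now the path itself. Energies are given in electronic energy at B3LYP-D3(BJ)/def2-SVP in the gas phase, unless something else is named, and a barrier is counted from the minimum at the reactant end of the path. For the bonds, by bond order is meant the Wiberg bond order in the IAO basis, by charge the IAO charge.

What there is to look at in the molecule along the path are the lengths and bond orders of the two bonds to sulfur. 25% into the stretch of the path in which the bonds change, the electronic energy at B3LYP-D3(BJ)/def2-SVP in the gas phase stands at 14.3 kcal/mol above the minimum at the reactant end of the path; C3-S4 is 1.97 Å long (bond order 0.63), C1-S4 is 2.09 Å long (0.57).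

Where on this path is the top of the climb? The transition state lies at 51% of the stretch of the path in which the bonds change. On its position, the blind forecast that the transition state would be late does not hold: judged by how far the bond changes have come, the transition state is central.

How high is that top? The calculation arrives at a barrier in electronic energy above the minimum at the reactant end of the path at B3LYP-D3(BJ)/def2-SVP in the gas phase that comes to 21.4 kcal/mol. Beside it stands a barrier in electronic energy above the minimum at the reactant end of the path at ωB97M-V/def2-TZVP//B3LYP-D3(BJ)/def2-SVP in the gas phase that comes to 35.2 kcal/mol. As for the height, the blind forecast of 35.0 kcal/mol for the barrier in electronic energy above the minimum at the reactant end of the path at B3LYP-D3(BJ)/def2-SVP in the gas phase lies 13.6 kcal/mol over the calculated value.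

Do the two carbon-sulfur bonds change together or one after the other? C1-S4 is half changed at 44% of the stretch of the path in which the bonds change, and C3-S4 is half changed at 52% of that stretch. The blind forecast that C3-S4 would change before C1-S4 along the path has the numbers leaning against it: they put C1-S4 ahead, though not by enough on every measure for a firm call.

How many stages does the path have? The forecast that the path would run in one stage holds: the path has a single stage.

What remains of the two bonds to sulfur at the far end of the stretch in which they change? 100% into the stretch of the path in which the bonds change, the electronic energy at B3LYP-D3(BJ)/def2-SVP in the gas phase stands at 9.7 kcal/mol above the minimum at the reactant end of the path; C3-S4 is 2.80 Å long (bond order 0.07), C1-S4 is 2.91 Å long (0.04). The point at 100% of that stretch is not the path's end: its energy stands 7.1 kcal/mol above the minimum at the product end of the path. The step comes out with a reaction energy in electronic energy between the minima at the two ends of the path at B3LYP-D3(BJ)/def2-SVP in the gas phase that comes to 2.6 kcal/mol. A basis as small as def2-SVP describes oxidised sulfur poorly. B3LYP-D3(BJ)/def2-SVP puts this step's reaction energy too low: on the same geometries ωB97M-V/def2-TZVP gives +14.7 kcal/mol.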